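`[N-:1]=[N+:6]=[O:7].CC(=O)OCC[C:3]#[CH:2]`

The ring of atoms in which the bonds change carries the labels N1, N6, O7, C2 and C3 in the drawn step `[N-:1]=[N+:6]=[O:7].CC(=O)OCC[C:3]#[CH:2]>>CC(=O)OCC[c:3]1[n:1][n:6][o:7][cH:2]1`. The step drawn here, read from left to right, is a 1,3-dipolar cycloaddition of nitrous oxide to an alkyne. On the left stand two molecules. Nitrous oxide, `[N-:1]=[N+:6]=[O:7]`, is an open chain of three atoms, with N1 at one terminus, O7 at the other and N6 between them; N1 bears a formal negative charge and N6 a formal positive one. The second molecule, `[CH:2]#[C:3]CCOC(C)=O`, is a terminal alkyne: C2 bears a hydrogen atom, and C3 bears a chain of two methylene groups that ends in the oxygen of an acetate ester. On the right stands one molecule, `CC(=O)OCC[c:3]1[cH:2][o:7][n:6][n:1]1`, with a five-membered oxadiazole ring that holds three heteroatoms and no formal charge. Two bonds are new on the product side: O7-C2 forms at the hydrogen-bearing carbon, and N1-C3 forms at the carbon that bears the chain. In a drawing of the ring with localised bonds, C2-C3, a triple bond in the alkyne, drops to a double bond, and O7-N6 drops to a single bond. No bond is lost outright. Everything here is at B3LYP-D3(BJ)/def2-SVP in the gas phase, the geometries and harmonic frequencies too; the class is one in which two molecules become one; a reaction energy here is the product side's energy less the reactant side's, taken between the separate, relaxed molecules of the two sides; free energies are for ideal gases at 298.15 K, each species at 1 atm; the entropy term of a correction is minus that temperature times the change of entropy, so a loss of entropy gives it a plus sign. The electronic reaction energy of this step, -45.9 kcal/mol, becomes -30.5 kcal/mol in free energy: the correction amounts to +15.4 kcal/mol. +13.0 kcal/mol is the entropy term by itself: two freely moving molecules have become one, which trades translation and rotation for vibration; the rest of the correction, +2.4 kcal/mol, is zero-point energy and thermal enthalpy. Taking every class together, over 30,148 computed steps in which two molecules become one, none larger than 28 non-hydrogen atoms, the corrections have +18.1 kcal/mol as their median, and four in five of them lie from +16.0 kcal/mol to +19.8 kcal/mol; for a step whose class is not counted, that gives the rule by the count of molecules: electronic reaction energy plus 18.1 kcal/mol, margin 2.1 kcal/mol. That count is mostly of cycloadditions, though, and a whole class of any kind can lie outside its margin, often at about 15 kcal/mol. In this class by itself 119 steps are counted: a median correction of +15.0 kcal/mol, with four in five from +14.5 kcal/mol to +16.3 kcal/mol; the step told here stands inside that range. The class's rule gives a further step's reaction energy in free energy as its electronic reaction energy plus 15.0 kcal/mol, and its margin is 1.3 kcal/mol, and at least four in five of the counted corrections lie that near the median; neither margin says how accurate a reaction energy is at this level: each measures the spread of the correction. This step by the count of molecules: -27.8 kcal/mol, against -30.5 kcal/mol from the calculation, a gap of 2.7 kcal/mol, outside the count's margin of 2.1 kcal/mol. With the class's median instead, -45.9 kcal/mol plus 15.0 kcal/mol makes -30.9 kcal/mol, 0.4 kcal/mol away from the computed -30.5 kcal/mol, inside the class's margin of 1.3 kcal/mol; the nearer estimate is the class's.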